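`C[n:4]1[n:7][n:6][c:1](-c2ccc(-c3ccc(F)cc3)o2)[n:9]1`

Let us start with the ring on the board. It has five atoms, four nitrogens and one carbon. N4 carries the methyl group, and C1 carries a furan ring, which in turn carries a fluorophenyl group. N9 stands between C1 and N4, while N7 and N6 make up the other side of the ring. Here is the step as drawn: `C[n:4]1[n:7][n:6][c:1](-c2ccc(-c3ccc(F)cc3)o2)[n:9]1>>C[N-:4][N+:9]#[C:1]c1ccc(-c2ccc(F)cc2)o1.[N:7]#[N:6]`. As drawn, from left to right, this step is a loss of dinitrogen from a 2,5-disubstituted tetrazole to a nitrile imine. C1-N6 breaks and N4-N7 breaks, so N7 and N6 leave as one molecule, and N9 stays bonded to both C1 and N4. The open chain left behind carries a formal minus charge on N4 and a formal plus charge on N9.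

How high is the saddle point between these two ends? And when we quote that height, what are we quoting: which kind of energy, which method, which medium? Throughout, energies are given in electronic energy at ωB97M-V/def2-TZVP//B3LYP-D3(BJ)/def2-SVP in the gas phase, unless something else is named, and a barrier is counted from the reactant at its lowest located minimum. On that footing the calculation finds a barrier in electronic energy above the reactant at its lowest located minimum at ωB97M-V/def2-TZVP//B3LYP-D3(BJ)/def2-SVP in the gas phase that comes to 51.4 kcal/mol.

Now we keep the same saddle point and change the kind of energy. Zero-point energy comes in next, and we write a barrier in electronic energy with zero-point energy above the reactant at its lowest located minimum at ωB97M-V/def2-TZVP//B3LYP-D3(BJ)/def2-SVP in the gas phase that comes to 47.6 kcal/mol. Turning to enthalpy, we have a barrier in enthalpy above the reactant at its lowest located minimum at ωB97M-V/def2-TZVP//B3LYP-D3(BJ)/def2-SVP in the gas phase that comes to 48.3 kcal/mol. Free energy brings a barrier in free energy (harmonic, 1 atm) above the reactant at its lowest located minimum at ωB97M-V/def2-TZVP//B3LYP-D3(BJ)/def2-SVP in the gas phase that comes to 46.6 kcal/mol. With the low modes treated separately, the climb stands at a barrier in free energy (low modes after Grimme, 1 atm) above the reactant at its lowest located minimum at ωB97M-V/def2-TZVP//B3LYP-D3(BJ)/def2-SVP in the gas phase that comes to 46.9 kcal/mol. A standard state names the pressure or concentration that each species is taken to have when its free energy is quoted, and for dissolved species that reference is a concentration. The harmonic route then gives a barrier in free energy (harmonic, 1 M) above the reactant at its lowest located minimum at ωB97M-V/def2-TZVP//B3LYP-D3(BJ)/def2-SVP in the gas phase that comes to 46.6 kcal/mol, and the low-mode route gives a barrier in free energy (low modes after Grimme, 1 M) above the reactant at its lowest located minimum at ωB97M-V/def2-TZVP//B3LYP-D3(BJ)/def2-SVP in the gas phase that comes to 46.9 kcal/mol.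

What about the method? We hold the structures still and change only the energy evaluation. Keeping the structures of the saddle point and of the minima on both sides as B3LYP-D3(BJ)/def2-SVP gave them, the barrier in electronic energy above the reactant at its lowest located minimum in the gas phase is 43.6 kcal/mol at B3LYP-D3(BJ)/def2-SVP, 50.1 kcal/mol at M06-2X/6-311+G(d,p), 50.6 kcal/mol at M06-2X/def2-TZVP, 51.1 kcal/mol at ωB97X-D/6-311+G(d,p) and 51.4 kcal/mol at ωB97M-V/def2-TZVP. Each of these can also be set against the method that made the geometries. Taking them in turn, in electronic energy in the gas phase, the change from B3LYP-D3(BJ)/def2-SVP to M06-2X/6-311+G(d,p)//B3LYP-D3(BJ)/def2-SVP raises the barrier, counted from the reactant at its lowest located minimum, by 6.5 kcal/mol. Next, in electronic energy in the gas phase, the change from B3LYP-D3(BJ)/def2-SVP to M06-2X/def2-TZVP//B3LYP-D3(BJ)/def2-SVP raises the barrier, counted from the reactant at its lowest located minimum, by 7.0 kcal/mol. Finally on this point, in electronic energy in the gas phase, the change from B3LYP-D3(BJ)/def2-SVP to ωB97X-D/6-311+G(d,p)//B3LYP-D3(BJ)/def2-SVP raises the barrier, counted from the reactant at its lowest located minimum, by 7.5 kcal/mol.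

What does a continuum medium around the molecule do to the climb? Going from the gas phase to a conductor-like polarizable continuum model of toluene at B3LYP-D3(BJ)/def2-SVP, in electronic energy, raises the barrier, counted from the reactant at its lowest located minimum, by 1.9 kcal/mol. Staying with that medium, going from the gas phase to the SMD (solvation model based on density) continuum model of toluene at B3LYP-D3(BJ)/def2-SVP, in electronic energy, raises the barrier, counted from the reactant at its lowest located minimum, by 2.7 kcal/mol. Moving to the other medium, going from the gas phase to a conductor-like polarizable continuum model of acetonitrile at B3LYP-D3(BJ)/def2-SVP, in electronic energy, raises the barrier, counted from the reactant at its lowest located minimum, by 3.4 kcal/mol. There, with the second model, going from the gas phase to the SMD (solvation model based on density) continuum model of acetonitrile at B3LYP-D3(BJ)/def2-SVP, in electronic energy, raises the barrier, counted from the reactant at its lowest located minimum, by 4.4 kcal/mol.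

Where does the step lead? The step ends with a reaction energy of 23.7 kcal/mol in electronic energy between the minima at the two ends of the path at ωB97M-V/def2-TZVP//B3LYP-D3(BJ)/def2-SVP in the gas phase. The calculation also reports a reaction energy of 21.5 kcal/mol in electronic energy between the minima at the two ends of the path at B3LYP-D3(BJ)/def2-SVP in the gas phase.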